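Where between reactants and product does the saddle point of this step lie? I start from the drawing: `N#C[C:6]1=[CH:3]C[CH:1]=[CH:9]1.C[C:5](C1CC1)=[S:7]>>C[C@:5]1(C2CC2)[C@H:3]2C[C@H:1]([CH:9]=[C:6]2C#N)[S:7]1`.

As drawn, from left to right, this step is a hetero-Diels-Alder reaction of a diene with a thiocarbonyl compound.

Partner A is `N#C[C:6]1=[CH:3]C[CH:1]=[CH:9]1`, which bears C1, C3, C6 and C9, and partner B is `C[C:5](=[S:7])C1CC1`, which bears C5 and S7.

I take partner A. It is a five-membered ring. Its two double bonds are C3-C6 and C9-C1, joined through the single bond C6-C9. A methylene group links C3 and C1. The cyano group stands on C6. In partner B, C5 carries a methyl group and a cyclopropyl group and is double-bonded to S7.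

Now the bookkeeping. Two bonds form: C3-C5 and C1-S7. C3-C6 drops to a single bond. C9-C1 drops to a single bond. C5-S7 drops to a single bond. C6-C9 rises to a double bond. In the product, C3, C5, S7, C1, C9 and C6 make a ring of six atoms, bridged by the methylene group.

I go to the saddle point. In the calculation it has a single imaginary frequency of 362i cm-1, its shape is exo, and its reacting atoms form a ring of six atoms. How long are the new bonds there? The optimised structure has 2.21 Å for C3-C5 and 2.53 Å for C1-S7 at the transition state.

I need bond orders next. Charges are IAO charges and bond orders are Wiberg bond orders in the IAO basis, at B3LYP-D3(BJ)/def2-SVP. The new bonds reach C3-C5 with a bond order of 0.38 at the transition state and C1-S7 with a bond order of 0.33. The two forming bonds have made 38% of their change in bond order on average. What about the carbon-sulfur bond and the ring bond between C6 and C9? They stand at C5-S7 with a bond order of 1.42 and C6-C9 with a bond order of 1.32. I can place the saddle point now: the transition state is early, and the path runs in one stage. The two forming bonds show a synchronicity of 0.94 at the transition state.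

Which partner gives electrons? Partner A has given up 0.11 e of charge at the transition state, and partner B has taken up 0.11 e of charge at the transition state. And the frontier orbitals? The gap from the HOMO of partner A to the LUMO of partner B at B3LYP-D3(BJ)/def2-SVP, 5.0 eV, is larger than the gap from the HOMO of partner B to the LUMO of partner A at B3LYP-D3(BJ)/def2-SVP, 4.1 eV.

Now the energy. The setting, unless another is named: electronic energy, ωB97M-V/def2-TZVP//B3LYP-D3(BJ)/def2-SVP, the gas phase, with a barrier measured from the separated molecules. The calculation puts the step at a barrier of 11.5 kcal/mol above the separated molecules, in electronic energy at ωB97M-V/def2-TZVP//B3LYP-D3(BJ)/def2-SVP in the gas phase.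

What does bending each partner into shape cost? The electronic distortion energy of partner B at B3LYP-D3(BJ)/def2-SVP in the gas phase, 10.7 kcal/mol, is smaller than that of partner A, 13.8 kcal/mol. The bent partners then meet with an electronic interaction energy of -18.9 kcal/mol between the two distorted partners at the transition state at B3LYP-D3(BJ)/def2-SVP in the gas phase. The 13.8 kcal/mol of electronic energy to distort partner A, the 10.7 kcal/mol of electronic energy to distort partner B and the electronic interaction energy of -18.9 kcal/mol between them add up to the barrier of 5.6 kcal/mol in electronic energy above the separated molecules at B3LYP-D3(BJ)/def2-SVP in the gas phase.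

Where does the step end? The calculation closes it with a reaction energy that comes to -26.1 kcal/mol between the separate, relaxed molecules of the two sides, in electronic energy at ωB97M-V/def2-TZVP//B3LYP-D3(BJ)/def2-SVP in the gas phase.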